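`FC(F)(F)[C:5]#[N+:8][O-:6].CC[C:7](C(=O)OC)=[CH2:4]`

Two bonds have to be made: C5-C4 forms and O6-C7 forms. I see no bond that has to be broken outright. I take the partners one at a time. One is `FC(F)(F)[C:5]#[N+:8][O-:6]`. Its carbon C5 carries the trifluoromethyl group and is triply bonded to N8, and N8 holds the oxide O6. The other is `CC[C:7](C(=O)OC)=[CH2:4]`. Its methylene end is C4. Its other alkene carbon, C7, carries an ethyl group and the methyl ester group.

I commit to the pairing. C5 goes to the methylene end. O6 goes to the carbon with the two substituents. As drawn, C5-N8 drops to a double bond, and C4-C7 drops to a single bond. The product is `CC[C@:7]1(C(=O)OC)[O:6][N:8]=[C:5](C(F)(F)F)[CH2:4]1`, a ring of five members in which C7 has become a stereocentre with four different neighbours.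

Now the saddle point. There the reacting atoms C4, C5, N8, O6 and C7 form a ring of five atoms, and the ester carbonyl group is s-cis to the reacting C4-C7 double bond.

Now I need an energy, and I fix the convention once: the level is B3LYP-D3(BJ)/def2-SVP in the gas phase and the energies are given in electronic energy, unless something else is named; a barrier is counted from the separated molecules. All structures, the saddle point and the minima on both sides, were optimised there; every other level is a single point on them.

How high is the barrier at the geometry's own level? What do the other levels make of the same saddle point?

The optimisation level yields a barrier of 3.2 kcal/mol in electronic energy above the separated molecules at B3LYP-D3(BJ)/def2-SVP in the gas phase. Next I take a barrier of 8.3 kcal/mol in electronic energy above the separated molecules at M06-2X/6-311+G(d,p)//B3LYP-D3(BJ)/def2-SVP in the gas phase. Then comes a barrier of 8.1 kcal/mol in electronic energy above the separated molecules at ωB97X-D/6-311+G(d,p)//B3LYP-D3(BJ)/def2-SVP in the gas phase. The fourth entry is a barrier of 10.2 kcal/mol in electronic energy above the separated molecules at ωB97X-D/def2-TZVP//B3LYP-D3(BJ)/def2-SVP in the gas phase.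

What about the energy set free by the ring closure? I go through the levels in the same order. For the geometry's own level the calculation finds a reaction energy of -48.3 kcal/mol in electronic energy between the separate, relaxed molecules of the two sides at B3LYP-D3(BJ)/def2-SVP in the gas phase. The second value is a reaction energy of -56.1 kcal/mol in electronic energy between the separate, relaxed molecules of the two sides at M06-2X/6-311+G(d,p)//B3LYP-D3(BJ)/def2-SVP in the gas phase. The third is a reaction energy of -53.8 kcal/mol in electronic energy between the separate, relaxed molecules of the two sides at ωB97X-D/6-311+G(d,p)//B3LYP-D3(BJ)/def2-SVP in the gas phase. The fourth is a reaction energy of -51.0 kcal/mol in electronic energy between the separate, relaxed molecules of the two sides at ωB97X-D/def2-TZVP//B3LYP-D3(BJ)/def2-SVP in the gas phase.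

Which way, and by how much, does each other level differ in its barrier? Same order again. In electronic energy in the gas phase, the change from B3LYP-D3(BJ)/def2-SVP to M06-2X/6-311+G(d,p)//B3LYP-D3(BJ)/def2-SVP raises the barrier, counted from the separated molecules, by 5.1 kcal/mol. In electronic energy in the gas phase, the change from B3LYP-D3(BJ)/def2-SVP to ωB97X-D/6-311+G(d,p)//B3LYP-D3(BJ)/def2-SVP raises the barrier, counted from the separated molecules, by 4.9 kcal/mol. In electronic energy in the gas phase, the change from B3LYP-D3(BJ)/def2-SVP to ωB97X-D/def2-TZVP//B3LYP-D3(BJ)/def2-SVP raises the barrier, counted from the separated molecules, by 6.9 kcal/mol.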